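Which bonds, named by their labelled atoms, have to be made and broken in `C[N-:1][N+:6]#[C:2]C(F)(F)F.CC(=O)OC[C:4]#[C:3]C>>CC(=O)OC[c:4]1[c:2](C(F)(F)F)[n:6][n:1](C)[c:3]1C`? The step drawn here, read from left to right, is a 1,3-dipolar cycloaddition of a nitrile imine to an alkyne. Two bonds form, C2-C4 and N1-C3, and none of the bonds is drawn as breaking outright.

What does the nitrile imine `C[N-:1][N+:6]#[C:2]C(F)(F)F` bring to them? Its reacting atoms are a chain of three, N1, N6 and C2. N1 bears a methyl group and the formal negative charge. N6 stands in the middle with the formal positive charge and is joined to C2 by a triple bond. C2 carries the trifluoromethyl group.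

What does the alkyne `C[C:3]#[C:4]COC(C)=O` bring? Its triple bond is C4-C3. C3 carries a methyl group. C4 carries a methylene group, and that methylene group is bound to the single-bonded oxygen of an acetate ester.

What is new in the product `CC(=O)OC[c:4]1[c:2](C(F)(F)F)[n:6][n:1](C)[c:3]1C`? A five-membered ring of N1, N6, C2, C4 and C3 has closed, and the formal charges are gone. Neither C2-N6 nor C4-C3 is drawn as a triple bond any more: both are ring bonds. In the ring, N1 and C3 each bear their methyl group, C2 bears the trifluoromethyl group, C4 bears the methylene group with the ester, and N6 bears no substituent.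

Gas phase, electronic energies, barriers from the separated molecules; the geometries come from B3LYP-D3(BJ)/def2-SVP.

This step's barrier is 3.3 kcal/mol at B3LYP-D3(BJ)/def2-SVP and 7.1 kcal/mol at B3LYP-D3(BJ)/def2-TZVP: it moves by +3.8 kcal/mol. That move has a median of +2.5 kcal/mol in its class (112 steps computed alike) and runs from +2.0 kcal/mol to +3.6 kcal/mol in eight of ten: this step lies over the upper end of that span. What carries over to a next step computed alike is the barrier at B3LYP-D3(BJ)/def2-SVP plus the class's median, with an allowance of 1.1 kcal/mol, as an estimate of the barrier at B3LYP-D3(BJ)/def2-TZVP: it held in eight of ten or more of these steps. On this step itself the barrier at B3LYP-D3(BJ)/def2-SVP lies 3.8 kcal/mol from the one at B3LYP-D3(BJ)/def2-TZVP; the median added brings it to 5.8 kcal/mol, 1.3 kcal/mol away: outside the allowance. This step does not belong to the 112 steps counted.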